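`O=[C:4]1[CH2:5][CH:9]=[C:2]1C(F)(F)F`

A: Start with the groups. C2 carries a trifluoromethyl group, and its ring neighbour C4 carries the carbonyl oxygen. C5 is a methylene group bonded to C4 and to C9, and C9 bears one hydrogen and is double-bonded to C2.

B: Then these four carbons make a four-membered ring with one carbon-carbon double bond and one ketone. Show me both sides.

A: Here they are: `O=[C:4]1[CH2:5][CH:9]=[C:2]1C(F)(F)F>>O=[C:4]=[C:2](C(F)(F)F)[CH:9]=[CH2:5]`.

B: Read the right-hand side for me. Where is the ring?

A: Gone. On the right the atoms form an open chain. The oxygen is double-bonded to C4, and C4 is double-bonded to C2. That unit is a ketene. C2 still carries the trifluoromethyl group and holds C9 by a single bond. C9 is double-bonded to C5, a methylene end.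

B: Which bond has to go to get from left to right?

A: C4-C5 breaks. It is the one bond lost, and nothing forms between atoms that were unbonded on the left.

B: And the other ring bonds?

A: They change order. C4-C2 rises to a double bond, C9-C5 rises to a double bond, and C2-C9 drops to a single bond.

B: What does each end of the broken bond keep?

A: C4 keeps its oxygen and its bond to C2, and it ends with two neighbours. C5 keeps its two hydrogens and ends with C9 as its only carbon neighbour.

B: Do any hydrogens move?

A: None do. C9 has one on both sides, and the trifluoromethyl group stays whole on C2.

B: How high is the barrier for this opening?

A: No structure was relaxed in a solvent: each number there rests on single points at the gas-phase geometries and is set against the gas phase; energies are electronic, at B3LYP-D3(BJ)/def2-SVP, the barrier counted from the minimum at the reactant end of the path; 0.5 kcal/mol or less counts as about the same. For the opening itself, the calculation finds a barrier of 25.0 kcal/mol in the gas phase.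

B: In the conductor-like model acetonitrile raises the barrier by 1.8 kcal/mol and toluene raises it by 1.0 kcal/mol.

A: In SMD acetonitrile raises the barrier by 2.6 kcal/mol and toluene raises it by 1.9 kcal/mol.

B: The two continuum models part most for toluene: SMD gives a barrier 0.9 kcal/mol higher than the conductor-like model.

A: Charges are IAO charges.

B: The labelled atoms are the ring carbons of the drawing, C2, C4, C5 and C9: C4-C5 breaks, C4-C2 and C9-C5 rise to double bonds, and C2-C9 drops to a single bond.

A: Signs aside, the labelled atoms bear 0.11 e more charge at the transition state than at the reactant end of the path. In every 100 steps computed alike whose labelled atoms bear over 0.10 e more charge, signs aside, at the transition state, acetonitrile in the conductor-like model lowers the barrier in 64, raises it in 16 and leaves it about the same in 20: this step belongs to the 16 with the higher barrier; in SMD acetonitrile raises this step's barrier.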